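`O=c1o[cH:1][cH:4][c:3](-c2ccccc2)[cH:7]1.CC(=O)[C:9]#[CH:5]`

The bonds to be made are C7-C9 and C1-C5, and four further bonds change their order, in the labelled reaction `O=c1o[cH:1][cH:4][c:3](-c2ccccc2)[cH:7]1.CC(=O)[C:9]#[CH:5]>>CC(=O)[C:9]1=[CH:5][C@@H:1]2OC(=O)[C@H:7]1[C:3](c1ccccc1)=[CH:4]2`. As drawn, from left to right, this step is a Diels-Alder reaction of a 2-pyrone with an alkyne. The pyrone `O=c1[cH:7][c:3](-c2ccccc2)[cH:4][cH:1]o1` is a six-membered ring of five carbons and one oxygen. Its ring oxygen is bonded to C1 and to the carbonyl carbon, and that carbonyl carbon is bonded in turn to C7. The other four ring atoms form the chain C1, C4, C3, C7, drawn in the alternating form. C1, C4 and C7 each bear a hydrogen, and C3 bears a phenyl group. The alkyne `[CH:5]#[C:9]C(C)=O` has a triple bond between C9 and C5. C9 bears an acetyl group, and the terminal carbon C5 bears a hydrogen. The two partners are joined at the ends of the pyrone chain: C9, with its acetyl group, bonds to C7, the ring carbon beside the carbonyl carbon, and C5 bonds to C1, the ring carbon beside the ring oxygen. In the same step C1-C4 and C7-C3 each drop to a single bond, C3-C4 rises to a double bond, and C9-C5 drops to a double bond. The product `CC(=O)[C:9]1=[CH:5][C@H:1]2[CH:4]=[C:3](c3ccccc3)[C@@H:7]1C(=O)O2` has a new six-membered carbon ring, C1, C5, C9, C7, C3, C4, and the lactone unit of oxygen and carbonyl carbon now bridges C1 and C7 across it. C1 now bears the ring oxygen, a hydrogen, C4 and C5; C7 bears the carbonyl carbon, a hydrogen, C3 and C9. Both barriers are electronic energies in the gas phase, counted from the separated molecules, on geometries from B3LYP-D3(BJ)/def2-SVP. The barrier of this step: 23.9 kcal/mol at B3LYP/def2-SVP; 13.9 kcal/mol at B3LYP-D3(BJ)/def2-SVP; the move, -10.0 kcal/mol. Over 77 steps of the class, computed alike, that change has a median of -10.0 kcal/mol; its middle eight tenths run from -11.0 kcal/mol to -8.9 kcal/mol: this step lies inside that span. What to allow for on a next step of this class computed alike: 1.1 kcal/mol around the barrier at B3LYP/def2-SVP with the class's median added, as in eight of ten or more of these steps. For this step the sum is 13.9 kcal/mol and the barrier at B3LYP-D3(BJ)/def2-SVP 13.9 kcal/mol: 0.0 kcal/mol apart, within the allowance; taken as it is, the barrier at B3LYP/def2-SVP misses that at B3LYP-D3(BJ)/def2-SVP by 10.0 kcal/mol; this step is itself among the 77 steps counted.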